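The forecaster could see the drawn structures, the list of bonds that change, and the level and medium of the calculation; it could see no energy, no length and no bond order. The reactant is `C=C(O)N(C)C(=O)O`, with labels `C=[C:8](O)[N:5](C)[C:6](=O)[OH:4]`. In it the nitrogen N5 carries three carbon substituents: a methyl group, the carboxyl carbon C6, and the alkene carbon C8, which also bears a hydroxyl group. C6 holds a carbonyl oxygen and the hydroxyl oxygen O4. The products are `C[N:5]=[C:6]=O` and `C=[C:8](O)[OH:4]`. To get from one side to the other, O4 has to move with its hydrogen from C6 to C8. C8-O4 forms, N5-C8 breaks and C6-O4 breaks, while N5-C6 rises to a double bond. The reacting atoms C6, O4, C8 and N5 form a ring of four atoms at the transition state.

From these structures the forecaster reasoned that all the changes would happen in a single four-centre shift. It pictured the nitrogen lone pair pushing toward C6 as O4 departs. The forecaster argued that so small a ring should make the shift costly. It thought that the substituents would pull in opposite directions. The forecaster judged that the methyl group on N5 and the carbonyl oxygen on C6 should make the loss of O4 from C6 easy, and that the hydroxyl group on C8 should stabilise the product that takes up O4. Against this, the forecaster reasoned that the same hydroxyl group would make C8 a poor partner for an incoming oxygen, and that the bond from N5 to C8 should be strengthened by conjugation. Weighing both sides, the forecaster concluded that the barrier should be raised by the ring and kept in bounds by the substituents. For the geometry, the forecaster assumed that two bonds would have to loosen while one is built. It therefore expected an even progress of the bonds, with both bonds to O4 clearly stretched and the saddle point in the middle of the path.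

The calculated geometry comes next, starting with the bond that O4 makes. The optimised saddle point has a C8-O4 distance of 1.74 Å at the transition state, against a C8-O4 distance of 1.35 Å at the product end of the path. On this distance, the blind forecast of 2.05 Å for C8-O4 at the transition state came out 0.31 Å too long. The bond that O4 gives up starts from a C6-O4 distance of 1.37 Å at the reactant end of the path, and the saddle point shows a C6-O4 distance of 1.54 Å at the transition state. The forecast of 1.85 Å for C6-O4 came out 0.31 Å too long. The third bond of the ring goes from an N5-C8 distance of 1.43 Å at the reactant end of the path to an N5-C8 distance of 1.94 Å at the transition state. The vibration that carries the molecule across the saddle point has a single imaginary frequency of 610i cm-1, and of the stretching of the three forming and breaking bonds in the imaginary mode, C8-O4 makes up 49%.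

How far has each bond come? For this question, bond orders are Wiberg bond orders in the IAO basis and charges are IAO charges. In these terms C8-O4 has covered 46% of the way to its product bond order at the transition state, N5-C8 has covered 61% of the way to its product bond order and C6-O4 has covered 32% of the way to its product bond order. The progress of the bonds is thus less even than the forecaster expected, with N5-C8 ahead of C6-O4. The bond within the nascent isocyanate shows a bond order of 1.40 for N5-C6. Over the ring, the three forming and breaking bonds have made 46% of their change in bond order on average. As to where the saddle point lies on the path, the blind forecast that the transition state would be central holds: this is a central transition state.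

What remains is the height of the climb. As a convention, barriers are counted from the minimum at the reactant end of the path; unless something else is named they are given in electronic energy, in the gas phase, at B3LYP-D3(BJ)/def2-SVP. The two ends of the path are separated by a 16.7 kcal/mol reaction energy in electronic energy between the minima at the two ends of the path at B3LYP-D3(BJ)/def2-SVP in the gas phase. Single points on the same structures give a barrier in electronic energy above the minimum at the reactant end of the path at M06-2X/def2-TZVP//B3LYP-D3(BJ)/def2-SVP in the gas phase that comes to 82.4 kcal/mol. A second functional yields a barrier in electronic energy above the minimum at the reactant end of the path at ωB97M-V/def2-TZVP//B3LYP-D3(BJ)/def2-SVP in the gas phase that comes to 79.6 kcal/mol. With the method of the geometry itself the calculation finds a barrier in electronic energy above the minimum at the reactant end of the path at B3LYP-D3(BJ)/def2-SVP in the gas phase that comes to 79.3 kcal/mol. For this quantity, the blind forecast of 40.0 kcal/mol for the barrier in electronic energy above the minimum at the reactant end of the path at B3LYP-D3(BJ)/def2-SVP in the gas phase came out 39.3 kcal/mol too low.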